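In `C=C[C:4]#[N+:2][O-:8].CN(c1ccccc1)[C:3]#[N:6]>>C=C[c:4]1[n:2][o:8][c:3](N(C)c2ccccc2)[n:6]1`, a vinyl group sits on C4, and C3 carries an amine nitrogen that also bears a methyl group and a phenyl ring. As drawn, from left to right, this step is a 1,3-dipolar cycloaddition of a nitrile oxide to a nitrile.

What is each molecule on the left? In `C=C[C:4]#[N+:2][O-:8]`, the nitrile oxide, C4 is triply bonded to N2; N2 bears a formal positive charge, and O8, bonded to N2, bears a formal negative charge. In `CN([C:3]#[N:6])c1ccccc1`, the nitrile, C3 is triply bonded to N6, and N6 is a terminal atom.

What stands on the right? There is one molecule, `C=C[c:4]1[n:2][o:8][c:3](N(C)c2ccccc2)[n:6]1`, built around a ring of five atoms: two carbons, two nitrogens and one oxygen. Its ring runs from C4 to N2, O8, C3 and N6, and then back to C4. Its drawing carries no formal charge.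

Which bonds are new? Two bonds form, each joining one end of the nitrile oxide to one end of the nitrile. C4-N6 links the carbon of the first molecule to the nitrogen of the second. O8-C3 links the oxygen of the first molecule to the carbon of the second.

Which bonds are gone? No bond breaks outright, and no atom leaves. With the ring written in localised bonds, C4-N2 drops to a double bond. N6-C3 drops to a double bond as well.

Electronic energies in the gas phase are used throughout; the two levels differ in how the energy is computed, not in the structures: the geometries are those of B3LYP-D3(BJ)/def2-SVP; a reaction energy is the difference between the separate, relaxed molecules of the two sides. This step's reaction energy reads -61.0 kcal/mol at B3LYP-D3(BJ)/def2-SVP and -54.7 kcal/mol at B3LYP-D3(BJ)/def2-TZVP: the reaction energy shifts by +6.3 kcal/mol. For this class (66 counted steps), the shift has a median of +5.7 kcal/mol, eight of ten from +4.7 kcal/mol to +6.2 kcal/mol; this step is among those counted and lies over that span. With a further step of this class in hand, the class's rule gives that step's reaction energy at B3LYP-D3(BJ)/def2-TZVP as the one at B3LYP-D3(BJ)/def2-SVP plus 5.7 kcal/mol; 1.0 kcal/mol is the margin, as far as that span reaches from the median; that margin is on the change of level alone. For this step the rule yields -61.0 kcal/mol plus 5.7 kcal/mol, that is -55.3 kcal/mol; at B3LYP-D3(BJ)/def2-TZVP the calculation gives -54.7 kcal/mol; the two values lie 0.6 kcal/mol apart, inside the margin; since the margin is the span's longer side, a step beyond the end nearer the median can still lie inside it. With the geometries unchanged, a better level, ωB97M-V/def2-TZVP, gives this step a reaction energy of -66.2 kcal/mol.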